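On the left a dimethylsilyl group sits on a methylene carbon, and that methylene carbon sits next to an aldehyde carbon: `C[SiH:8](C)[CH2:1][CH:5]=[O:4]>>C[SiH:8](C)[O:4][CH:5]=[CH2:1]`. The step drawn here, read from left to right, is a 1,3-shift of a silyl group from carbon to oxygen.

Reading the left side atom by atom, the reactant is a small open chain with no ring anywhere. Si8 carries two methyl groups and one hydrogen, and its fourth bond goes to C1. C1 is a methylene carbon with two hydrogens, bonded to Si8 on one side and to C5 on the other. C5 is the aldehyde carbon: it bears one hydrogen and holds O4 by a double bond. O4 has no other partner, and Si8 and O4 share no bond in the reactant; C1 and C5 stand between them along the chain. Neither structure carries a formal charge, and both are drawn with the same atoms, so the two are isomers.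

Four bonds change in this step. Si8-O4 forms. Si8-C1 breaks. C1-C5 rises to a double bond. C5-O4 drops to a single bond. The methyl groups and the hydrogen on silicon stay where they are drawn, and so do the hydrogens on C1 and C5. What is new in the product is a silicon-oxygen link and a carbon-carbon double bond: O4 now bears silicon and the vinyl carbon C5, and C1 is a terminal methylene end with silicon gone from it. The product is a silyl enol ether.

Barriers from the reactant at its lowest located minimum, in electronic energy, in the gas phase, on geometries optimised at B3LYP-D3(BJ)/def2-SVP. This step's barrier is 35.3 kcal/mol at B3LYP/def2-SVP and 35.0 kcal/mol at B3LYP-D3(BJ)/def2-SVP: it moves by -0.3 kcal/mol. Over 118 steps of the class, computed alike, that change has a median of +1.0 kcal/mol; its middle eight tenths run from -0.1 kcal/mol to +1.7 kcal/mol: this step lies under the lower end of that span. For a next step of this class computed alike: add the class's median to the barrier at B3LYP/def2-SVP and allow for 1.1 kcal/mol: in eight of ten or more of these steps the sum lay that near the barrier at B3LYP-D3(BJ)/def2-SVP. For this step the sum is 36.3 kcal/mol and the barrier at B3LYP-D3(BJ)/def2-SVP 35.0 kcal/mol: 1.3 kcal/mol apart, outside the allowance; with nothing added the two barriers lie 0.3 kcal/mol apart; this step is itself among the 118 steps counted.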